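Look with me at what is drawn on the board: `[CH3:3][OH:5].FC(F)[C:8](C1CCCC1)=[O:7]>>[CH2:3]=[O:5].FC(F)[C@@H:8](C1CCCC1)[OH:7]`. You see C8, the carbonyl carbon of the ketone `[O:7]=[C:8](C(F)F)C1CCCC1`, bonded to O7 and carrying a difluoromethyl group on one side and a cyclopentyl ring on the other. Its partner is methanol, `[CH3:3][OH:5]`, with C3 bonded to O5. What has to happen? H3-C3 breaks and H3-C8 forms, and O5-H5 breaks and H5-O7 forms. C3-O5 rises to a double bond and C8-O7 drops to a single bond. You end with `C=O` and the alcohol `O[C@@H](C(F)F)C1CCCC1`.

Now make one change. Take the cyclopentyl ring off C8 and put a 3-methoxyphenyl ring in its place, which gives `COc1cccc([C:8](=[O:7])C(F)F)c1`. The new group sits directly on a reacting atom, the carbon at which H3-C8 forms. The methanol partner and the difluoromethyl group stay as they are.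

What would you expect from the structures alone? The forecaster reasoned that an aryl group on C8 should make the ketone a better acceptor. It argued that the ring could spread the negative charge arriving on the carbonyl unit. The meta methoxy group was thought to do nothing noticeable against that benefit. The cyclopentyl group should push electron density toward C8 and should offer no way to spread the charge. The forecaster concluded that the 3-methoxyphenyl member would have the lower barrier and guessed a figure for the gap.

Barriers are counted from the separated molecules; unless something else is named they are given in electronic energy, in the gas phase, at ωB97M-V/def2-TZVP//B3LYP-D3(BJ)/def2-SVP. The blind forecast that the 3-methoxyphenyl member would have the lower barrier does not hold: the barrier in electronic energy above the separated molecules at ωB97M-V/def2-TZVP//B3LYP-D3(BJ)/def2-SVP in the gas phase for the 3-methoxyphenyl member, 31.3 kcal/mol, is higher than that for the cyclopentyl member, 29.8 kcal/mol. The blind forecast of 2.0 kcal/mol for the gap by which the 3-methoxyphenyl member would lie below the other, both barriers taken in electronic energy above the separated molecules at ωB97M-V/def2-TZVP//B3LYP-D3(BJ)/def2-SVP in the gas phase, came out 3.5 kcal/mol too large. Going from the cyclopentyl ring to the 3-methoxyphenyl ring on C8, the barrier in electronic energy above the separated molecules at ωB97M-V/def2-TZVP//B3LYP-D3(BJ)/def2-SVP in the gas phase of the 3-methoxyphenyl member lies 1.5 kcal/mol above that of the cyclopentyl member.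

What do the two transition states look like? Start with H3-C8, the bond at the atom that carries the ring, and then take the other three in turn. By bond order is meant the Wiberg bond order in the IAO basis, at B3LYP-D3(BJ)/def2-SVP. The two members are about the same in the mean share of their change in bond order that the four forming and breaking bonds have made, the share of its change in bond order that H3-C8 has made, the share of its change in bond order that H5-O7 has made, the share of its change in bond order that H3-C3 has made, the share of its change in bond order that O5-H5 has made and the synchronicity, all at the transition state. Within each member, how do the bonds stand against one another? H3-C8, H5-O7, H3-C3 and O5-H5 are about equally far along at the transition state of the cyclopentyl member. H3-C3 and H3-C8 are about equally far along at the transition state of the 3-methoxyphenyl member, and H5-O7 and O5-H5 are about equally far along at the transition state of the 3-methoxyphenyl member. And where on the path does the saddle point sit? The transition state is central in both members.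

Where does the step end? The reaction energy in electronic energy between the separate, relaxed molecules of the two sides at ωB97M-V/def2-TZVP//B3LYP-D3(BJ)/def2-SVP in the gas phase for the cyclopentyl member, 3.1 kcal/mol, and that for the 3-methoxyphenyl member, 3.5 kcal/mol, are about the same.

What about the method behind the energies? The barrier in electronic energy above the separated molecules at B3LYP-D3(BJ)/def2-SVP in the gas phase for the 3-methoxyphenyl member, 22.2 kcal/mol, is higher than that for the cyclopentyl member, 20.1 kcal/mol.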